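Start with what sits at the reacting atoms in `CC(C)[C:3]([C:2](C)=[O:4])=[C:9]=[O:8].C[C:6](C(F)(F)F)=[O:10]>>CC(C)[C:3]1=[C:2](C)[O:4][C@@:6](C)(C(F)(F)F)[O:10][C:9]1=[O:8]`: an isopropyl group on C3, a methyl group on C2, and on C6 a methyl group beside a trifluoromethyl group. The step drawn here, read from left to right, is a [4+2] cycloaddition of an alpha-oxoketene with a carbonyl compound to a 1,3-dioxin-4-one.

One molecule is `C[C:2](=[O:4])[C:3](=[C:9]=[O:8])C(C)C`. Its C3 carries three groups: the isopropyl group, the acetyl carbon C2, and the ketene carbon C9. C9 is doubly bound to C3 on one side and to O8 on the other. The reacting part of this molecule is the four-atom chain O4, C2, C3, C9, drawn with double bonds at O4-C2 and C3-C9 and a single bond at C2-C3.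

The other molecule is `C[C:6](=[O:10])C(F)(F)F`, trifluoroacetone. It is a ketone: the carbonyl carbon C6 holds the methyl and trifluoromethyl groups, and the carbonyl oxygen is O10. Its reacting part is the two-atom unit C6-O10.

Two bonds form, and each joins one molecule to the other: O4-C6 and C9-O10. The acetyl oxygen O4 attaches to the ketone carbon C6, and the ketone oxygen O10 attaches to the ketene carbon C9. O4-C2 drops to a single bond, C3-C9 drops to a single bond, and C6-O10 drops to a single bond. C2-C3 rises to a double bond. In both drawings O8 stands on C9 by a double bond.

What is new in `C[C:2]1=[C:3](C(C)C)[C:9](=[O:8])[O:10][C@:6](C)(C(F)(F)F)[O:4]1` is a six-membered ring that holds both new bonds. C6 now bears two ring oxygens along with its methyl and trifluoromethyl groups, and it is drawn with a defined configuration. C9 now bears O10 as well as O8.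

Electronic energies in the gas phase, barriers from the complex of the two partners; both levels on geometries from B3LYP-D3(BJ)/def2-SVP. From the separated molecules this step's barrier at B3LYP-D3(BJ)/def2-SVP reads 0.4 kcal/mol; they first bind to a complex 6.6 kcal/mol below them, and from that complex the barriers here are counted. The depth of the complex is no sharp number here: in a double-zeta basis close partners borrow each other's basis functions, and that lowers both the complex and the transition state by a few kcal/mol against the separated molecules. From B3LYP-D3(BJ)/def2-SVP to ωB97M-V/def2-TZVP this step's barrier goes from 7.0 kcal/mol to 10.6 kcal/mol: by +3.6 kcal/mol. Among the 248 steps of its class computed alike the median move is +3.2 kcal/mol; between +2.1 kcal/mol and +3.8 kcal/mol lie eight of ten: this step lies inside that span. Add the class's median to a barrier at B3LYP-D3(BJ)/def2-SVP: in eight of ten or more of these steps the sum lay within 1.1 kcal/mol of the barrier at ωB97M-V/def2-TZVP; on a next step of the class allow for as much. For this step too the sum came within the allowance: 10.2 kcal/mol, 0.4 kcal/mol from its barrier at ωB97M-V/def2-TZVP; with nothing added the two barriers lie 3.6 kcal/mol apart; this step is one of the 248 steps counted.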